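Question: for the reaction `[OH:1][CH3:5].C=[CH:7][O:8]O>>[O:1]=[CH2:5].O[OH:8].C=[CH2:7]`, what did a forecast made from the structures alone say about the barrier, about the two distances around H1 and about the position of the transition state, and what does the calculation give?

The forecaster saw the drawn structures, the list of bonds that change, the level and the medium. It saw no energy, no distance and no bond order. The reactants are `[OH:1][CH3:5]` and `C=[CH:7][O:8]O`. The products are `[O:1]=[CH2:5]`, `O[OH:8]` and `C=[CH2:7]`. Between the two pictures H5-C7 forms and H1-O8 forms, while C5-H5 breaks, O1-H1 breaks and C7-O8 breaks. C5-O1, drawn single in the reactant, rises to a double bond in the product. The reacting atoms O1, H1, O8, C7, H5 and C5 make a ring of six atoms at the saddle point.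

The forecaster reasoned that C7-O8 should be weak next to the peroxide linkage. It reasoned that the cost of giving up O1-H1 would be repaid by the new carbonyl bond between O1 and C5. The forecaster argued that two hydrogens have to shift within one cyclic array while a carbon-oxygen bond stretches and a methyl carbon-hydrogen bond gives way, and that the barrier should be set by these demands. For H1 the forecaster pictured an exchange between two oxygens that would be close to symmetric. It thought O8 a good acceptor, so H1 was expected to sit slightly closer to O8 than to O1. The heavy-atom changes were expected to stand near the middle of their change, so the forecaster judged the transition state to be central.

Now the saddle point of the calculation, beginning with its geometry. It shows H5-C7 at 1.24 Å and H1-O8 at 1.46 Å and C5-H5 at 1.42 Å and O1-H1 at 1.05 Å and C7-O8 at 1.91 Å at the transition state. For what follows on bond orders, bond orders are Wiberg bond orders in the IAO basis and charges are IAO charges, at B3LYP-D3(BJ)/def2-SVP on the data set's geometries. On the two bonds to H1: O1-H1 has made 30% of its change in bond order at the transition state, and H1-O8 has made 29% of its change in bond order. On the two bonds to H5: C5-H5 has made 62% of its change in bond order, and H5-C7 has made 61% of its change in bond order. For the carbon-oxygen bond of the hydroperoxide, C7-O8 has made 56% of its change in bond order. The carbonyl bond in the making has a bond order of 1.29 for C5-O1. Setting the two hydrogens side by side, at the transition state, C5-H5 is further along than O1-H1, and at the transition state, H5-C7 is further along than H1-O8. Over the whole ring, on average the several forming and breaking bonds stand at 48% of their change in bond order at the transition state, and the calculation gives a synchronicity of 0.81 at the transition state.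

The energies need their convention: the level is B3LYP-D3/TZVP in the gas phase and the energies are given in electronic energy, unless something else is named; a barrier is counted from the separate reactants, each as the data set optimised it on its own. The energies are the RGD1 data set's own, at B3LYP-D3/TZVP; the set assigned the saddle point to this reaction with a trained classifier and reports no path followed from it at a DFT level; bond orders and charges are ours, at B3LYP-D3(BJ)/def2-SVP on the data set's geometries. The calculation gives a 68.6 kcal/mol barrier in electronic energy at B3LYP-D3/TZVP in the gas phase (above the separate reactants, each as the data set optimised it on its own). Between the two sides it gives a reaction energy of 13.4 kcal/mol in electronic energy at B3LYP-D3/TZVP in the gas phase (between the molecules of the two sides, each as the data set optimised it on its own). For the back reaction it gives a 55.2 kcal/mol reverse barrier in electronic energy at B3LYP-D3/TZVP in the gas phase (above the separate products, each as the data set optimised it on its own).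

The verdicts follow, item by item. On the height: the blind forecast of 43.0 kcal/mol for the barrier in electronic energy at B3LYP-D3/TZVP in the gas phase (above the separate reactants, each as the data set optimised it on its own) came out 25.6 kcal/mol too low. On the bond that H1 gives up: the blind forecast of 1.22 Å for O1-H1 at the transition state came out 0.17 Å too long. On the bond that H1 makes: the forecast of 1.18 Å for H1-O8 came out 0.28 Å too short. On the position of the saddle point: the blind forecast that the transition state would be central holds: the transition state is central. A second calculation, at the more reliable ωB97M-V/def2-TZVP//B3LYP-D3(BJ)/def2-SVP and with each molecule at its lowest located minimum, gives this step a forward barrier of 78.2 kcal/mol.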